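Groups at the reacting atoms, straight from the drawing: `c1coc(C[S:8][O:4][CH2:6][C:9]#[CH:3])n1>>c1coc(C[S@:8]([CH:3]=[C:9]=[CH2:6])=[O:4])n1`. As drawn, from left to right, this step is a [2,3]-sigmatropic rearrangement of a propargylic sulfenate to an allenyl sulfoxide. On the left, S8 has two partners: O4 and a methylene group leading to an oxazole ring, attached at the ring carbon between the ring oxygen and the ring nitrogen. O4 links S8 to C6, a methylene carbon. C6 is bonded to C9, the inner alkyne carbon, and the alkyne ends at C3, which bears one hydrogen. On the right, the molecule is a sulfoxide: S8 has three partners, namely O4 as a double-bonded oxygen, the methylene group on the oxazole ring, and C3. Sulfur is drawn with a defined configuration. C3, C9 and C6 make up the allene, with C9 between the other two, one hydrogen on C3 and two hydrogens on C6. C3-S8 forms and C6-O4 breaks. C9-C6 rises to a double bond, and O4-S8 rises to a double bond. C3-C9 is triple on the left and double on the right. At the transition state, S8, O4, C6, C9 and C3 form a ring of five atoms. The energies are electronic, in the gas phase; the two levels differ in how the energy is computed, not in the structures: the geometries are those of B3LYP-D3(BJ)/def2-SVP; reaction energies are differences between the reactant and the product, each at its lowest located minimum. This step's reaction energy reads 3.2 kcal/mol at B3LYP-D3(BJ)/def2-SVP and -9.4 kcal/mol at B3LYP-D3(BJ)/def2-TZVP; that is a shift of -12.6 kcal/mol; so the reaction energy changes sign with the level. Over 89 counted steps of this class, the median shift is -11.8 kcal/mol and eight of ten fall between -12.8 kcal/mol and -11.3 kcal/mol; this step is among those counted and lies inside that span. On a further step of the class, the estimate of the reaction energy at B3LYP-D3(BJ)/def2-TZVP is the value at B3LYP-D3(BJ)/def2-SVP less 11.8 kcal/mol, with a margin of 1.0 kcal/mol, as far as that span reaches from the median; it is the shift's spread that the margin measures: how near either level comes to the true value is another matter. On this step: 3.2 kcal/mol less 11.8 kcal/mol gives -8.6 kcal/mol; the value computed at B3LYP-D3(BJ)/def2-TZVP is -9.4 kcal/mol; the difference, 0.8 kcal/mol, is inside the margin.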